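In `[H]/N=[CH:8]/[C:5](=C)[C:1](=O)[NH:6]N>>C=[C:5]=[C:1]=O.[H]/N=[CH:8]/[NH:6]N`, the reactant carries three carbon neighbours on C5: a methylene end joined by a double bond, the imine carbon C8 and the carbonyl carbon C1. The steps of one class all share one pattern of changing bonds between the same elements; in this step a carbon-nitrogen bond forms, a carbon-carbon bond breaks, a carbon-nitrogen bond breaks and a carbon-carbon single bond becomes a double bond; the members are steps that start from one molecule, taken from two public data sets and computed anew. In the steps of one class the same bonds change and the same ones share an atom; the members have at most 10 non-hydrogen atoms. C8 bears one hydrogen and a double bond to an imine nitrogen with its own hydrogen. C1 bears the carbonyl oxygen and a single bond to N6, the inner nitrogen of a hydrazide end, and N6 bears one hydrogen and a terminal amino group. The reactant is one open chain, in which N6 and C8 stand three bonds apart through C1 and C5, with no bond between them as drawn. In the step, the imine carbon passes from C5 to the nitrogen: the new bond N6-C8 forms, C5-C8 breaks and N6-C1 breaks, while C1-C5 rises to a double bond. At the saddle point, C1, C5, C8 and N6 form a ring of four atoms. Two molecules emerge. One is `C=[C:5]=[C:1]=O`, a chain of three carbons in which C1 now carries double bonds to C5 and to the oxygen. The other is `[H]/N=[CH:8]/[NH:6]N`, in which C8 now bears N6 in place of C5. Counted from the minimum at the reactant end of the path: electronic energies, gas phase, geometries from B3LYP-D3(BJ)/def2-SVP throughout. 78.4 kcal/mol at M06-2X/def2-TZVP, 78.8 kcal/mol at ωB97M-V/def2-TZVP: this step's barrier moves by +0.4 kcal/mol between the two. The 419 steps of its class computed alike show +0.1 kcal/mol in the median for that change, eight of ten between -1.2 kcal/mol and +1.2 kcal/mol: this step lies inside that span. A small median move, +0.1 kcal/mol: the allowance is what to mind; what carries over to a next step computed alike is the barrier at M06-2X/def2-TZVP plus the class's median, with an allowance of 1.3 kcal/mol, as an estimate of the barrier at ωB97M-V/def2-TZVP: it held in eight of ten or more of these steps. This step's own barriers, 78.4 kcal/mol at M06-2X/def2-TZVP and 78.8 kcal/mol at ωB97M-V/def2-TZVP, differ by 0.4 kcal/mol; once the median is added the distance is 0.3 kcal/mol (the sum: 78.5 kcal/mol): within the allowance. The 419 steps counted include this step.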